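`O=[c:1]1[o:4][c:7](-c2ccc(-c3ccccc3)s2)[n:5][s:9]1`

All the reacting atoms belong to one five-membered ring, whose two carbons carry the substituents: C7 bears a thiophene ring and C1 bears a carbonyl oxygen, in the step `O=[c:1]1[o:4][c:7](-c2ccc(-c3ccccc3)s2)[n:5][s:9]1>>O=[C:1]=[O:4].c1ccc(-c2ccc([C:7]#[N+:5][S-:9])s2)cc1`. As drawn, from left to right, this step is a loss of carbon dioxide from a 1,3,4-oxathiazol-2-one to a nitrile sulfide. The left side is a single molecule, with a ring that runs from C1 through O4, C7, N5 and S9 and closes with the bond from S9 to C1. The thiophene ring is joined to C7 through a carbon next to its sulfur, and the other carbon next to that sulfur bears a phenyl group. The right side holds two molecules. One is carbon dioxide, built from C1, O4 and the carbonyl oxygen, with C1 double-bonded to both oxygens. The other is the nitrile sulfide, an open chain of C7, N5 and S9 with the thiophene ring on C7. In this chain N5 carries a formal positive charge and the terminal S9 a formal negative charge, and these two charges leave the molecule neutral overall. Two bonds break, C7-O4 and S9-C1. They have no atom in common, and they divide the ring into a C1-O4 unit and a C7-N5-S9 unit. No pair of atoms is newly joined on the right side. C1-O4 rises to a double bond. C7-N5 is drawn as a double bond in the ring and as a triple bond in the nitrile sulfide. By reaction energy is meant the difference between the separate, relaxed molecules of the two sides; all energies are electronic energies in the gas phase; one set of geometries, optimised at B3LYP-D3(BJ)/def2-SVP, serves both levels. For this step the calculation gives a reaction energy of 17.0 kcal/mol at M06-2X/def2-TZVP and of 22.1 kcal/mol at ωB97M-V/def2-TZVP: a shift of +5.1 kcal/mol. In this class, with 261 steps counted, the shift has its median at +4.7 kcal/mol; +4.4 kcal/mol to +5.0 kcal/mol holds eight of ten; this step is among those counted and lies over that span. For a further step of this class, the class's rule gives its reaction energy at ωB97M-V/def2-TZVP as the one at M06-2X/def2-TZVP plus 4.7 kcal/mol, with a margin of 0.3 kcal/mol, as far as that span reaches from the median; the margin tells how well the one level can stand in for the other in this class, not how accurate either is. This step by the rule: 17.0 kcal/mol plus 4.7 kcal/mol comes to 21.7 kcal/mol, against 22.1 kcal/mol at ωB97M-V/def2-TZVP, a gap of 0.4 kcal/mol, outside the margin.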